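On seeing the two structures, the forecaster thought of a cycloaddition in which an azide closes a ring onto an alkene that carries a nitro group. The structures themselves can be read plainly. Partner A is `N#CC[N:3]=[N+:6]=[N-:7]`, which bears N3, N6 and N7, and partner B is `[CH2:9]=[C:1](C)[N+](=O)[O-]`, which bears C1 and C9. In partner A the nitrogen N3 bears the cyanomethyl group and N7 is the free end of the chain of three nitrogens, with N6 between them. In partner B the carbon C1 bears both a methyl group and the nitro group, and C9 is a methylene end. The whole change is `N#CC[N:3]=[N+:6]=[N-:7].C[C:1]([N+](=O)[O-])=[CH2:9]>>C[C@@:1]1([N+](=O)[O-])[N:3](CC#N)[N:6]=[N:7][CH2:9]1`. N3-C1 forms and N7-C9 forms, so the product `C[C@:1]1([N+](=O)[O-])[CH2:9][N:7]=[N:6][N:3]1CC#N` holds a ring of five atoms, and C1 ends up with four substituents other than hydrogen.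

The forecaster reasoned that the nitro group would pull electron density out of the alkene, so that the empty orbital of the alkene should sit mainly on C9. It mistook N7 for the donating end, which in an azide is the substituted nitrogen, here N3, and it reasoned that the electron flow would run from the azide into the alkene. The N7-C9 contact was therefore expected to be the closer of the two at the saddle point. The N3-C1 contact was expected to stay much longer, since the forecaster judged that both of its atoms carry substituents and that C1 should be poorly receptive to a nucleophilic nitrogen. For the barrier, the forecaster argued that the cyanomethyl group would slow the azide somewhat, while the alkene should be a good partner. It expected a value in the middle of the range for additions of azides to such alkenes, and it thought that making a quaternary carbon at C1 would add to the cost. The forecaster concluded that both new bonds would still be long and that the azide would be bent only partway toward the ring. The saddle point was therefore expected to come early.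

The optimised saddle point is a ring of five reacting atoms with a single imaginary frequency of 403i cm-1. The contact at the substituted carbon comes out as N3-C1 at 2.15 Å at the transition state. The forecast of 2.40 Å for N3-C1 was 0.25 Å too long. At the methylene end the same structure has N7-C9 at 2.03 Å. For that second contact, the forecast of 2.12 Å for N7-C9 was 0.09 Å too long, which counts as a hit. For reference, the ring once closed shows N3-C1 at 1.43 Å at the product end of the path and N7-C9 at 1.47 Å.

How far have the bonds come at this point? A convention is needed to answer: the bond orders are of Wiberg's kind, in the IAO basis and the charges are IAO charges, at B3LYP-D3(BJ)/def2-SVP. By that measure N3-C1 has made 30% of its change in bond order at the transition state, and N7-C9 has made 43% of its change in bond order. Within the two partners the calculation finds a bond order of 1.41 for N3-N6, a bond order of 2.09 for N6-N7 and a bond order of 1.45 for C1-C9. On average the two forming bonds stand at 36% of their change in bond order. On the position of the saddle point, the blind forecast that the transition state would be early holds: the saddle point is early.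

The question of height remains, and it needs its own convention: barriers are counted from the separated molecules; unless something else is named they are given in electronic energy, in the gas phase, at ωB97M-V/def2-TZVP//B3LYP-D3(BJ)/def2-SVP. At the level of the geometry, the 23.4 kcal/mol of electronic energy to distort partner A, the 9.0 kcal/mol of electronic energy to distort partner B and the electronic interaction energy of -21.5 kcal/mol between them add up to the barrier of 10.9 kcal/mol in electronic energy above the separated molecules at B3LYP-D3(BJ)/def2-SVP in the gas phase. The product side lies at a -33.8 kcal/mol reaction energy in electronic energy between the separate, relaxed molecules of the two sides at ωB97M-V/def2-TZVP//B3LYP-D3(BJ)/def2-SVP in the gas phase. The climb to the saddle point comes out as a barrier of 17.4 kcal/mol in electronic energy above the separated molecules at ωB97M-V/def2-TZVP//B3LYP-D3(BJ)/def2-SVP in the gas phase. As to that height, the blind forecast of 17.0 kcal/mol for the barrier in electronic energy above the separated molecules at ωB97M-V/def2-TZVP//B3LYP-D3(BJ)/def2-SVP in the gas phase was 0.4 kcal/mol too low, which counts as a hit.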